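In `[C-:1]#[O+:3].CN[C:2](=O)[N:9](C)C>>CN[C:2](=O)[C:1](=[O:3])[N:9](C)C` the bonds to be made are C2-C1 and N9-C1, the bond to be broken is N9-C2, and C1-O3 is the bond whose order changes. The class of this step gathers steps that start from two molecules, drawn from a public data set and recomputed alike, in each of which, as here, a carbon-carbon bond forms, a carbon-nitrogen bond forms, a carbon-nitrogen bond breaks and a carbon-oxygen triple bond becomes a double bond. For the class it counts which bonds change and which of them share an atom, nothing else in the molecules; no member has more than 10 non-hydrogen atoms. Carbon monoxide supplies C1, a carbon with a formal negative charge, triple-bonded to O3, which carries the formal positive charge. The other molecule is trimethylurea. Its carbonyl carbon, C2, holds a double-bonded oxygen and two nitrogens: a methylamino nitrogen with one methyl group and one hydrogen, and N9, which carries two methyl groups. C1-O3 drops to a double bond. At the saddle point C1, C2 and N9 form a three-membered ring, and O3 lies outside it. The product, trimethyloxamide, is new in its C2-C1 bond, which joins two carbonyl carbons: C1 now bears O3 as its carbonyl oxygen and N9 with its two methyl groups, and C2 has the methylamino nitrogen as its one nitrogen. The geometries come from B3LYP-D3(BJ)/def2-SVP; the barriers, electronic energies in the gas phase, count from the separated molecules. At M06-2X/def2-TZVP this step's barrier is 65.6 kcal/mol, at ωB97M-V/def2-TZVP 65.7 kcal/mol: a move by +0.1 kcal/mol. Eight of ten of the 68 steps of its class computed alike show a move between -0.4 kcal/mol and +1.3 kcal/mol, with a median of +0.5 kcal/mol: this step lies inside that span. A small median move, +0.5 kcal/mol: the allowance is what to mind; the barrier at ωB97M-V/def2-TZVP of a next step computed alike is estimated by its barrier at M06-2X/def2-TZVP with the class's median added, give or take 0.9 kcal/mol: it held in eight of ten or more of these steps. With nothing added this step's barriers at M06-2X/def2-TZVP and at ωB97M-V/def2-TZVP lie 0.1 kcal/mol apart; the sum with the median, 66.1 kcal/mol, is 0.4 kcal/mol off, within the allowance; on this step the median added makes the miss larger, not smaller. This step is itself among the 68 steps counted.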